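`c1cc([C:6]#[CH:2])co1.C[BH:3]C`

The bonds to make are C2-B3 and C6-H3, and the bond to break is B3-H3, in the reaction as drawn: `c1cc([C:6]#[CH:2])co1.C[BH:3]C>>C[B:3](C)/[CH:2]=[CH:6]/c1ccoc1`. As drawn, from left to right, this step is a hydroboration of an alkyne by a free monomeric borane, boron and hydrogen adding to one side over four centres. On the left stand two molecules. The alkyne is a furan carrying an ethynyl group: the ring has five members, four carbons and one oxygen, and one ring carbon separates the oxygen from the carbon that bears the side chain. C6 is the alkyne carbon bonded to the ring, and C2 is the end of the chain, with its own hydrogen. C2-C6 is a triple bond on this side. The other molecule is dimethylborane, where B3 carries two methyl groups and H3. On the right stands one molecule, an alkenylborane. C2-B3 forms at the end of the chain. C6-H3 forms at the carbon attached to the furan ring. B3-H3 breaks, and H3 passes from boron to C6. C2-C6 is a double bond in the product, with B3 and a hydrogen on C2, and the furan ring and the former H3 on C6. As drawn, the boron and the ring stand on opposite sides of that double bond. Both levels are run on one set of geometries, from B3LYP-D3(BJ)/def2-SVP; reaction energies are differences between the separate, relaxed molecules of the two sides; the comparison is of electronic energies in the gas phase. This step's reaction energy reads -51.0 kcal/mol at M06-2X/def2-TZVP and -52.7 kcal/mol at ωB97M-V/def2-TZVP: a shift of -1.7 kcal/mol. Over 104 counted steps of this class, the same change of level shifts the reaction energy by -1.9 kcal/mol in the median, by -2.3 kcal/mol to -1.4 kcal/mol in eight of ten; this step is among those counted and lies inside that span. With a further step of this class in hand, take 1.9 kcal/mol off its reaction energy at M06-2X/def2-TZVP to estimate the one at ωB97M-V/def2-TZVP, give or take 0.5 kcal/mol (how far that span reaches from its median); what the margin covers is the shift's spread among the counted steps, not the error of either level. Applied to this step, the rule turns -51.0 kcal/mol into -52.9 kcal/mol (less 1.9 kcal/mol); the calculation at ωB97M-V/def2-TZVP has -52.7 kcal/mol, 0.2 kcal/mol away, inside the margin.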